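Student: How do I work out, from the drawings alone, how high the barrier of this ring opening is and which bond has changed further at the saddle point?

Tutor: Let me set the problem properly. The reaction is `[H]/N=[C:9]1/[CH2:6][C:5]1(N=C)[CH3:2]>>[H]/N=[C:9](/[CH3:2])[C:5](N=C)=[CH2:6]`. The level is B3LYP-D3/TZVP in the gas phase and the energies are given in electronic energy, unless something else is named; a barrier is counted from the reactant as the data set optimised it on its own. The energies are the RGD1 data set's own, at B3LYP-D3/TZVP; the set assigned the saddle point to this reaction with a trained classifier and reports no path followed from it at a DFT level; bond orders and charges are ours, at B3LYP-D3(BJ)/def2-SVP on the data set's geometries. How high is the barrier, and which of C9-C6 and C2-C9 is further along at the transition state?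

Now the solution, and we begin with the drawings. The reactant `[H]/N=[C:9]1/[CH2:6][C:5]1([CH3:2])N=C` holds a ring of three carbons: C9, C6 and C5. C9 bears the exocyclic imine nitrogen, C6 is a methylene group, and C5 bears both the methyl carbon C2 and a methyleneamino group. In the product `[H]/N=[C:9](/[CH3:2])[C:5](=[CH2:6])N=C` there is no ring. Comparing the two drawings gives the list of changes. C9-C6 breaks. C2-C5 breaks. C2-C9 forms. C5-C6 rises to a double bond. The four reacting atoms C2, C5, C6 and C9 make up a ring of four atoms at the transition state. The product is one molecule, with the imine carbon next to the new alkene carbon.

What would one say about the height without a computer? The forecaster reasoned that an alkyl group migrates reluctantly compared with hydrogen. It reasoned that the methyl group would have to bridge its two carbons while the ring bond stretches, which should cost energy. The forecaster thought that the imine carbon should take up the methyl group readily, and that this should ease the step compared with an all-carbon analogue. For the geometry, the forecaster expected the forming bond to the methyl carbon to be a little longer than the breaking one. The ring bond was expected to be clearly stretched but not completely separated, since the forecaster thought that conjugation would develop only once the methyl transfer is complete.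

Now the energies. For the climb the calculation gives a barrier of 75.7 kcal/mol in electronic energy at B3LYP-D3/TZVP in the gas phase (above the reactant as the data set optimised it on its own). On the barrier: the blind forecast of 42.0 kcal/mol for the barrier in electronic energy at B3LYP-D3/TZVP in the gas phase (above the reactant as the data set optimised it on its own) came out 33.7 kcal/mol too low. For the two sides the calculation gives a reaction energy in electronic energy at B3LYP-D3/TZVP in the gas phase (between the molecules of the two sides, each as the data set optimised it on its own) that comes to -23.6 kcal/mol. For the other direction it gives a 99.2 kcal/mol reverse barrier in electronic energy at B3LYP-D3/TZVP in the gas phase (above the product as the data set optimised it on its own).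

Next the geometry of the saddle point, where the calculation gives 2.12 Å for C2-C9 and 1.92 Å for C2-C5 and 2.48 Å for C9-C6 at the transition state. On the bond to the methyl carbon that forms: the forecast of 2.15 Å for C2-C9 came out 0.03 Å too long, which counts as a hit. On the ring bond: the forecast of 2.05 Å for C9-C6 came out 0.43 Å too short.

The second question asks how far each bond has changed, and that needs bond orders. A word on what they mean: the charges are IAO charges and the bond orders are of Wiberg's kind, in the IAO basis, at B3LYP-D3(BJ)/def2-SVP on the data set's geometries. The calculation finds C9-C6 with a bond order of 0.24 at the transition state and C2-C9 with a bond order of 0.36. As shares of the whole change: C9-C6 has made 77% of its change in bond order, and C2-C9 has made 36% of its change in bond order. For the bond that the methyl carbon gives up, C2-C5 has made 53% of its change in bond order. The bond between C5 and C6 appears as C5-C6 with a bond order of 1.32. On the position of the saddle point between the two sides: the saddle point is central.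

The answer: a barrier of 75.7 kcal/mol in electronic energy at B3LYP-D3/TZVP in the gas phase (above the reactant as the data set optimised it on its own); C9-C6 further along than C2-C9 at the transition state.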